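Let us start at the reactant end, with every bond as drawn. On the board we have `[H]/[N:5]=[C:6](/[CH:3]=[C:4]=[O:7])[CH:9]=C`. C6 is the imine carbon. It carries N5 through a double bond, it carries the vinyl group through C9, and it carries C3. C3 in turn is double bonded to C4, and C4 is double bonded to O7, so the C3, C4, O7 unit is cumulated. The product we want to reach is `C=[CH:9][C:4](=[O:7])[CH:3]=[C:6]=[NH:5]`. There the vinyl group sits on C4, which is now a ketone carbon with O7 on it, and the cumulated unit has moved to the other side: C3, C6, N5.

So what has to happen? C9-C4 forms. C6-C9 breaks. The vinyl group leaves one carbon and arrives at another, with C3 between the two. In the drawn structures C6-C3 rises to a double bond, and C3-C4 drops to a single bond. At the transition state C9, C6, C3 and C4 make up a ring of four atoms, and N5 and O7 stand outside that ring.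

Now the questions we write on the side of the board. Where along the path does the transition state lie? How long are C9-C4 and C6-C9 there, and what bond orders do they have? How high is the barrier? Does the vinyl group stop anywhere on its way?

Two conventions, and then we walk. For the bonding, charges are IAO charges and bond orders are Wiberg bond orders in the IAO basis. For the energies, unless something else is named, an energy here is an electronic energy at B3LYP-D3(BJ)/def2-SVP in the gas phase, and a barrier is counted from the minimum at the reactant end of the path.

We look at the two bonds to C9 near the start of the stretch. In the calculation, 2% into the stretch of the path in which the bonds change, the electronic energy at B3LYP-D3(BJ)/def2-SVP in the gas phase stands at 11.2 kcal/mol above the minimum at the reactant end of the path; C9-C4 is 2.38 Å long (bond order 0.04), C6-C9 is 1.51 Å long (0.97).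

Next we ask where each of these two bonds passes its own midpoint. The computed bond orders say that C9-C4 is half changed at 47% of the stretch of the path in which the bonds change, and that C6-C9 is half changed at 55% of that stretch.

Then the top. We keep our eyes on the same two distances, C9 to C4 and C9 to C6, and on the two bond orders beside them. As for its place, the transition state comes at 54% of that stretch. The optimised saddle point is the next stop: 54% into the stretch of the path in which the bonds change, the electronic energy at B3LYP-D3(BJ)/def2-SVP in the gas phase stands at 47.3 kcal/mol above the minimum at the reactant end of the path; C9-C4 is 1.73 Å long (bond order 0.63), C6-C9 is 1.82 Å long (0.53). On the question of position, judged by how far the bond changes have come, the transition state is central.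

What about a resting place for the vinyl group between C6 and C4? Here the path has a single stage.

That leaves the height. Along the path we have just followed, the step has a 47.3 kcal/mol barrier in electronic energy above the minimum at the reactant end of the path at B3LYP-D3(BJ)/def2-SVP in the gas phase. With the energy taken again on the same geometries, we get a 52.4 kcal/mol barrier in electronic energy above the minimum at the reactant end of the path at ωB97M-V/def2-TZVP//B3LYP-D3(BJ)/def2-SVP in the gas phase.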